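`[H]/N=[C:8](/[N:9]=[CH:5]/C)[O:1]C`

Question: which bonds change in this step of one molecule, between which atoms, and how is its barrier corrected? On C8 sit a methoxy group through O1, a terminal imine nitrogen that carries one hydrogen, and N9; on C5, at the other side of N9, sit a methyl group and one hydrogen: `[H]/N=[C:8](/[N:9]=[CH:5]/C)[O:1]C>>C[O:1][CH:5](C)[N:9]=[C:8]=N`. The steps of one class all share one pattern of changing bonds between the same elements; in this step a carbon-oxygen bond forms, a carbon-oxygen bond breaks, a carbon-nitrogen single bond becomes a double bond and a carbon-nitrogen double bond becomes a single bond; the members are steps that start from one molecule, taken from a public data set and computed anew. The sorting looks at the changing bonds and at which of them share an atom, at nothing beyond in the molecule; the members hold up to 9 non-hydrogen atoms. The reactant is an open chain in which C8 holds its terminal nitrogen by a double bond and holds O1 and N9 by single bonds, while N9 is joined to C5 by a double bond. N9 carries nothing beyond C8 and C5. O1 carries a methyl group, and C8 is the one reacting carbon bonded to it in the reactant. In the step, C5-O1 forms and C8-O1 breaks. C5-N9 drops to a single bond, and C8-N9 rises to a double bond. At the saddle point the reacting atoms O1, C5, N9 and C8 form a ring of four atoms. New in the product is the bond from C5 to O1: C5 now bears O1, a methyl group, a hydrogen and N9, all by single bonds, and C8 bears only its two nitrogens, each by a double bond. The two barriers are taken from the minimum at the reactant end of the path; one level serves throughout, B3LYP-D3(BJ)/def2-SVP in the gas phase, for geometries and harmonic frequencies too; in this class one molecule passes through the saddle point. A barrier with zero-point energy is the electronic barrier plus the change in the energy that vibrations retain at absolute zero. A correction of -2.2 kcal/mol leads from this step's barrier of 48.7 kcal/mol in electronic energy to 46.5 kcal/mol with zero-point energy. In the 66 steps counted for this class the median correction is -2.2 kcal/mol, four in five from -2.8 kcal/mol to -1.3 kcal/mol; this step's correction lies inside that range. With only the electronic barrier of a further step in hand: take off 2.2 kcal/mol, keep 0.9 kcal/mol as margin; at least four of five counted steps lay inside. 48.7 kcal/mol less 2.2 kcal/mol leaves 46.5 kcal/mol; computed: 46.5 kcal/mol; the gap, 0.0 kcal/mol, lies inside the margin.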